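Question: in the four-membered transition state that splits this amido acid into a cumulated ketene and a carbamic acid, how does the hydroxyl oxygen pass from one carbonyl carbon to the other?

`C=[C:7]([C:5](=O)[OH:6])[C:1](N)=O>>C=[C:7]=[C:5]=O.N[C:1](=O)[OH:6]`

The reactant side is a single molecule: a terminal methylene group doubly bonded to a carbon that carries two substituents, a carboxylic acid group and a primary amide group. On the product side stand a chain of three carbons closed by an oxygen, with double bonds throughout, and a carbamic acid, in which one carbon holds the amino group, the carbonyl oxygen and the hydroxyl group. Read from the drawing, C1-O6 forms, while C1-C7 and C5-O6 break. The reacting atoms close a ring of four atoms at the transition state. For the far side of the calculation, the product end of the path is one complex in which the product molecules lie side by side.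

Atom by atom, the IAO charge, at B3LYP-D3(BJ)/def2-SVP, in e at the reactant end of the path, then at the transition state, then at the product end: C1 0.43, 0.52, 0.59; C7 -0.12, -0.12, -0.24; C5 0.51, 0.53, 0.38; O6 -0.46, -0.60, -0.49.

O6 is the hydroxyl oxygen of the acid group; it starts on the acid carbonyl carbon and ends on the amide carbonyl carbon, keeping its hydrogen on both sides of the drawing. For this oxygen the calculation finds that at the transition state O6 is more negative than at the reactant end of the path, by 0.14 e, and than at the product end, by 0.11 e.

The Wiberg bond orders (IAO basis, at B3LYP-D3(BJ)/def2-SVP) of the bonds that change, at the same three places in the same order: C1-O6 0.00, 0.64, 1.04; C1-C7 1.00, 0.68, 0.00; C5-O6 1.16, 0.19, 0.00; C5-C7 0.95, 1.27, 1.81.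

C5-O6 is the single bond between the acid carbonyl carbon and its hydroxyl oxygen. C1-C7 is the single bond that ties the amide carbonyl carbon to the substituted alkene carbon, the atom that becomes the central carbon of the cumulated chain. Of these bonds and the new carbon-oxygen bond of the carbamic acid, among the bonds that form or break the one furthest along at the transition state is C5-O6, which breaks, at 83% of its change in bond order; the one least far along is C1-C7, which breaks, at 32%.

The hydroxyl oxygen of the charge fact and the acid group's carbon-oxygen single bond meet in the drawing: O6 is an end of C5-O6, the bond that has come furthest.

For the passage of the hydroxyl group across the four-membered ring, with the amide carbon leaving the alkene carbon in the same step, the computed path has a barrier of 85.9 kcal/mol in electronic energy above the minimum at the reactant end of the path at ωB97M-V/def2-TZVP//B3LYP-D3(BJ)/def2-SVP in the gas phase.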